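What barrier and what saddle point belong to the step `C#C[C@H:7]1[NH:5][C@H:1]1C#N>>C#C[CH2:7][NH:5][C+:1]=C=[N-]`, read forward from its structures?

The forecaster could see the two structures, the list of bonds that change, the level and the medium; it could see no number of the calculation. On the left stands a three-membered ring of C7, N5 and C1. C7 bears an ethynyl group, and C1 bears a cyano group and H1. On the right the ring is open: N5 links C7 to C1, C7 has taken H1, and the chain ends in a cumulated unit with a formal positive charge on C1 and a formal negative charge on the terminal nitrogen. C7-H1 forms, while C1-H1 and C7-C1 break.

The forecaster reasoned that the step couples cleavage of the ring bond C7-C1 to a shift of H1 from C1 to C7. It reasoned that breaking a carbon-carbon bond and a carbon-hydrogen bond at once while separating charge should be strongly endothermic. The forecaster inferred its barrier from that cost. The forecaster expected the transition state to resemble a product lying so far uphill, and it concluded that the saddle point should be late. It pictured H1 bridging the two carbons. The forecaster expected C7-C1 to be nearly broken at that point, and it expected C7-H1 to be well along. From this picture it guessed a length for each of these two bonds.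

Four items now stand to be checked: the barrier, the two lengths and the position of the saddle point.

Energies come first: barriers are counted from the minimum at the reactant end of the path; unless something else is named they are given in electronic energy, in the gas phase, at ωB97M-V/def2-TZVP//B3LYP-D3(BJ)/def2-SVP. The height of the climb is the opening question. In the calculation, with the saddle point and the minima on both sides kept as optimised at B3LYP-D3(BJ)/def2-SVP, the barrier in electronic energy above the minimum at the reactant end of the path in the gas phase comes to 76.6 kcal/mol at B3LYP-D3(BJ)/def2-SVP, 80.0 kcal/mol at M06-2X/def2-TZVP and 77.3 kcal/mol at ωB97M-V/def2-TZVP. The blind forecast of 72.0 kcal/mol for the barrier in electronic energy above the minimum at the reactant end of the path at ωB97M-V/def2-TZVP//B3LYP-D3(BJ)/def2-SVP in the gas phase came out 5.3 kcal/mol too low. For the step as a whole, the calculation has a reaction energy of 19.8 kcal/mol in electronic energy between the minima at the two ends of the path at ωB97M-V/def2-TZVP//B3LYP-D3(BJ)/def2-SVP in the gas phase.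

Next comes the geometry, beginning with the ring bond that opens. The optimised structures have a C7-C1 distance of 1.51 Å at the reactant end of the path and a C7-C1 distance of 1.92 Å at the transition state. The forecast of 2.25 Å for C7-C1 came out 0.33 Å too long.

Now H1 and its two carbons. Toward C7, the path shows a C7-H1 distance of 1.10 Å at the product end of the path and a C7-H1 distance of 1.22 Å at the transition state. The forecast of 1.35 Å for C7-H1 came out 0.13 Å too long. On the side of C1, the computed path has a C1-H1 distance of 1.10 Å at the reactant end of the path and a C1-H1 distance of 1.49 Å at the transition state. C7-H1 at the transition state, 1.22 Å, is shorter than C1-H1, 1.49 Å.

A further measure needs a convention of its own: the charges are IAO charges and the bond orders are of Wiberg's kind, in the IAO basis, at B3LYP-D3(BJ)/def2-SVP. The three bonds that form or break carry a C7-H1 bond order of 0.59 at the transition state, a C1-H1 bond order of 0.29 and a C7-C1 bond order of 0.35. The bond order of C1-H1 at the transition state, 0.29, is smaller than that of C7-C1, 0.35. The remaining bond on the list, N5-C1, has an N5-C1 bond order of 1.08 at the transition state.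

The atoms of the shift can be followed by their charges as well. H1 carries 0.18 e on H1 at the reactant end of the path and 0.22 e on H1 at the transition state. C7 carries -0.02 e on C7 at the reactant end of the path and -0.09 e on C7 at the transition state. C1 carries -0.06 e on C1 at the reactant end of the path and -0.06 e on C1 at the transition state.

There remains the position of the saddle point along the reaction coordinate. In the calculation, the path has a single stage. For the bond that forms, C7-H1 has covered 65% of the way to its product bond order at the transition state. For the two bonds that break, C1-H1 has covered 69% of the way to its product bond order, and C7-C1 has covered 62% of the way to its product bond order. Side by side, at the transition state, C7-H1 and C7-C1 are about equally far along. On average the three forming and breaking bonds stand at 65% of their change in bond order at the transition state. The blind forecast that the transition state would be late holds: the saddle point is late.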